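I start at the reactant end of the path, with the reaction as drawn: `COC(=O)C[C@]1(C)CC/[C:6](=[O+:4]/[O-:9])[CH2:5]C1>>COC(=O)C[C@]1(C)CC[C:6]([O:4][OH:9])=[CH:5]C1`.

I read the left side atom by atom. There is a six-membered carbon ring. One ring carbon carries a methyl group and a side chain, and that chain is a methylene joined to a methyl ester. C6 is the ring atom across from that carbon. C6 has a double bond to O4. O4 carries a formal plus charge and is bonded to O9. O9 carries a formal minus charge and has no other partner. C5 is a ring methylene next to C6, and one of its two hydrogens is H5.

Now the right side. The ring still has all six carbons. The methyl group and the ester side chain are drawn as before. C6 now carries O4, O4 carries O9, and O9 carries the former H5. The formal charges are gone.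

I compare the two sides and list the changes. H5-C5 breaks. H5-O9 forms. C5-C6 rises to a double bond. C6-O4 drops to a single bond. H5 has to travel from C5 to O9, and the atoms between them are C6 and O4.

The step drawn here, read from left to right, is a 1,4-shift of a hydrogen from the syn alkyl group of a carbonyl oxide to its end oxygen.

I need a common footing for the numbers. Energies are given in electronic energy at B3LYP-D3(BJ)/def2-SVP in the gas phase and a barrier is counted from the minimum at the reactant end of the path, unless something else is named. Also, the charges are IAO charges and the bond orders are of Wiberg's kind, in the IAO basis.

I take the two bonds at H5, which are H5-O9 and H5-C5. In the calculation, once 4% of the stretch of the path in which the bonds change lies behind, the electronic energy at B3LYP-D3(BJ)/def2-SVP in the gas phase has come to 4.9 kcal/mol above the minimum at the reactant end of the path; H5-O9 measures 1.88 Å (bond order 0.07), H5-C5 measures 1.12 Å (0.84).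

Where does the transition state lie? The transition state comes at 35% of the stretch of the path in which the bonds change. Judged by how far the bond changes have come at the transition state, 42% on average (under 40% early, over 60% late), the transition state is central; the per cent of the stretch says where it lies on the way, which is another measure.

How high is the barrier? The calculation gives a 14.8 kcal/mol barrier at B3LYP-D3(BJ)/def2-SVP in the gas phase, in electronic energy, above the minimum at the reactant end of the path. Beside it stands a 14.7 kcal/mol barrier at ωB97M-V/def2-TZVP//B3LYP-D3(BJ)/def2-SVP in the gas phase, in electronic energy, above the minimum at the reactant end of the path.

The path has a single stage.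

I go back to H5, with C5 on one side and O9 on the other. On the computed path, once 51% of the stretch of the path in which the bonds change lies behind, the electronic energy at B3LYP-D3(BJ)/def2-SVP in the gas phase has come to 6.2 kcal/mol above the minimum at the reactant end of the path; H5-O9 measures 1.10 Å (bond order 0.64), H5-C5 measures 1.58 Å (0.21).

From the point at 51% of that stretch the energy has 25.0 kcal/mol yet to fall to the minimum at the product end of the path. The step comes out with a reaction energy of -18.8 kcal/mol at B3LYP-D3(BJ)/def2-SVP in the gas phase, in electronic energy, between the minima at the two ends of the path.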